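As drawn, two ring nitrogens flank the reacting carbon, and an azide group sits on that carbon: `Clc1cccc(-c2cn[c:1]([N:4]=[N+:5]=[N-:6])[n:3]c2)c1>>Clc1cccc(-c2cn[c:1]3[n:4][n:5][n:6][n:3]3c2)c1`. The step drawn here, read from left to right, is an azide-tetrazole ring closure.

The left side is a pyrimidine. Its ring carbon C1 stands between N3 and a second, unlabelled ring nitrogen, and it carries the azide group through N4. In the chain N4, N5, N6, the drawing places a formal positive charge on N5 and a formal negative charge on the terminal atom N6. N3 has two neighbours, C1 and a ring carbon bearing hydrogen, and it carries no substituent. On the carbon across the ring from C1 sits a phenyl ring with a chlorine at its meta position.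

The right side is a fused bicyclic molecule with no formal charges. A five-membered ring of C1, N4, N5, N6 and N3, four nitrogens and one carbon, shares the C1-N3 bond with the six-membered ring. The one new bond is N3-N6, and it closes the five-membered ring. N3 is now bonded to three atoms: C1, N6 and the ring carbon. N6, the chain end on the left, now has two ring neighbours, N5 and N3. No bond breaks as drawn. C1-N4, a single bond to the azide group on the left, gains double-bond character within the new ring.

Reaction energies are differences between the reactant and the product, each at its lowest located minimum; the energies are electronic, in the gas phase; both levels are run on one set of geometries, from B3LYP-D3(BJ)/def2-SVP. For this step the calculation gives a reaction energy of 7.3 kcal/mol at B3LYP/def2-SVP and of 6.5 kcal/mol at B3LYP-D3(BJ)/def2-SVP; that is a shift of -0.8 kcal/mol. Over 401 counted steps of this class, the shift has its median at -0.8 kcal/mol; -1.2 kcal/mol to -0.3 kcal/mol holds eight of ten; this step is among those counted and lies inside that span. With a further step of this class in hand, the class's rule gives that step's reaction energy at B3LYP-D3(BJ)/def2-SVP as the one at B3LYP/def2-SVP less 0.8 kcal/mol; 0.5 kcal/mol is the margin (how far that span reaches from its median); the margin is on the shift between the two levels alone, not on how accurate either level is. Worked on this step, 7.3 kcal/mol less 0.8 kcal/mol makes 6.5 kcal/mol: the value at B3LYP-D3(BJ)/def2-SVP, to the tenth.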